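`C[Si](C)(C)/[C:9]([C:7](Cl)=[CH2:4])=[CH:6]/[CH3:2]`

Read as drawn, the reactant carries a chlorine on C7 and a trimethylsilyl group on C9. These two carbons are among the inner atoms of a chain that runs from the methyl carbon C2 through C6, C9 and C7 to the methylene end C4. Neither substituent stands on C2 or C4, the two atoms at the ends of that chain. The reaction reads `C[Si](C)(C)/[C:9]([C:7](Cl)=[CH2:4])=[CH:6]/[CH3:2]>>C[Si](C)(C)/[C:9](=[C:7](\Cl)[CH3:4])[CH:6]=[CH2:2]`. The step drawn here, read from left to right, is a [1,5]-sigmatropic hydrogen shift. H2-C2 breaks and H2-C4 forms. The drawn double bonds move along the chain in the same step: C2-C6 rises to a double bond, C9-C7 rises to a double bond, C6-C9 drops to a single bond and C7-C4 drops to a single bond.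

From these structures the forecaster reasoned that the shift would pass through a cyclic transition state with the hydrogen bridging the two chain ends. It reasoned that the new carbon-hydrogen bond would only partly compensate for the one being lost. The forecaster expected the distorted pi system to add to the cost. The silyl group and the chlorine were expected to perturb the barrier only modestly, and neither was thought to stabilize a hydrogen in flight. The forecaster assumed that the most stable reactant would be an extended transoid diene, and it reasoned that reaching the cisoid form would add to the apparent barrier. On the reaction energy the forecaster reasoned that a tetrasubstituted double bond at C9-C7 should be more stable than the trisubstituted one at C6-C9. It expected the chlorine to benefit from sitting on a more substituted carbon, a mistaken premise, since C7 stays bonded to the same atoms and only its double bond is more substituted in the product. The forecaster therefore expected the product to lie below the reactant.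

The setting, unless another is named: electronic energy, ωB97M-V/def2-TZVP//B3LYP-D3(BJ)/def2-SVP, the gas phase, with a barrier measured from the reactant at its lowest located minimum. For the shift of H2 from C2 to C4, the calculation finds a 38.9 kcal/mol barrier at ωB97M-V/def2-TZVP//B3LYP-D3(BJ)/def2-SVP in the gas phase, in electronic energy, above the reactant at its lowest located minimum. The blind forecast of 36.0 kcal/mol for the barrier in electronic energy above the reactant at its lowest located minimum at ωB97M-V/def2-TZVP//B3LYP-D3(BJ)/def2-SVP in the gas phase was 2.9 kcal/mol too low.

A second starting point is the minimum that the path itself reaches on the reactant side. Counted that way, the step has a 38.9 kcal/mol barrier at ωB97M-V/def2-TZVP//B3LYP-D3(BJ)/def2-SVP in the gas phase, in electronic energy, above the minimum at the reactant end of the path.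

Other levels come next. Level after level on the same structures (the saddle point and the minima on both sides, from B3LYP-D3(BJ)/def2-SVP), the barrier in electronic energy above the reactant at its lowest located minimum in the gas phase reads 34.3 kcal/mol at B3LYP-D3(BJ)/def2-SVP, 38.2 kcal/mol at M06-2X/6-31G(d), 38.6 kcal/mol at ωB97X-D/6-311+G(d,p), 37.0 kcal/mol at ωB97X-D/def2-SVP and 38.9 kcal/mol at ωB97M-V/def2-TZVP. Taken one at a time, going from B3LYP-D3(BJ)/def2-SVP to M06-2X/6-31G(d)//B3LYP-D3(BJ)/def2-SVP, in electronic energy in the gas phase, raises the barrier, counted from the reactant at its lowest located minimum, by 3.9 kcal/mol. Next, going from B3LYP-D3(BJ)/def2-SVP to ωB97X-D/6-311+G(d,p)//B3LYP-D3(BJ)/def2-SVP, in electronic energy in the gas phase, raises the barrier, counted from the reactant at its lowest located minimum, by 4.3 kcal/mol. The remaining comparison is this one: going from B3LYP-D3(BJ)/def2-SVP to ωB97X-D/def2-SVP//B3LYP-D3(BJ)/def2-SVP, in electronic energy in the gas phase, raises the barrier, counted from the reactant at its lowest located minimum, by 2.7 kcal/mol.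

The continuum models come last. Going from the gas phase to a conductor-like polarizable continuum model of acetonitrile at B3LYP-D3(BJ)/def2-SVP, in electronic energy, moves the barrier, counted from the reactant at its lowest located minimum, by 0.0 kcal/mol: the two values count as about the same, and going from the gas phase to the SMD (solvation model based on density) continuum model of acetonitrile at B3LYP-D3(BJ)/def2-SVP, in electronic energy, moves the barrier, counted from the reactant at its lowest located minimum, by 0.1 kcal/mol: the two values count as about the same. For the other solvent, going from the gas phase to a conductor-like polarizable continuum model of toluene at B3LYP-D3(BJ)/def2-SVP, in electronic energy, moves the barrier, counted from the reactant at its lowest located minimum, by 0.0 kcal/mol: the two values count as about the same, and going from the gas phase to the SMD (solvation model based on density) continuum model of toluene at B3LYP-D3(BJ)/def2-SVP, in electronic energy, moves the barrier, counted from the reactant at its lowest located minimum, by 0.0 kcal/mol: the two values count as about the same.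

The shift ends with a reaction energy of 0.4 kcal/mol at ωB97M-V/def2-TZVP//B3LYP-D3(BJ)/def2-SVP in the gas phase, in electronic energy, between the minima at the two ends of the path. It also has a reaction energy of 0.4 kcal/mol at ωB97M-V/def2-TZVP//B3LYP-D3(BJ)/def2-SVP in the gas phase, in electronic energy, between the reactant and the product, each at its lowest located minimum. The calculation adds a reaction energy of 0.1 kcal/mol at B3LYP-D3(BJ)/def2-SVP in the gas phase, in electronic energy, between the minima at the two ends of the path. The blind forecast of -2.0 kcal/mol for the reaction energy in electronic energy between the reactant and the product, each at its lowest located minimum at ωB97M-V/def2-TZVP//B3LYP-D3(BJ)/def2-SVP in the gas phase was 2.4 kcal/mol too low.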